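Before any number, what is actually drawn? `C[C:1]([O:6][c:5]1[cH:10][c:3](OC2C(=O)c3c(O)ccc(O)c3C(=O)C=2Cl)[cH:9]cc1)([CH:4]=[CH2:2])C>>C[C:1](C)=[CH:4][CH2:2][C@@H:10]1[C:5](=[O:6])C=C[CH:9]=[C:3]1OC1=C(Cl)C(c2c(c(O)ccc2O)C1=O)=O` In the reactant, O6 links the ring carbon C5 to C1, and C1 carries two methyl groups and a vinyl group, with C4 as its inner carbon and C2 as its methylene end. The ring carbon C10 bears a hydrogen, and both of its ring neighbours, C5 and C3, bear an oxygen. The oxygen on C3 ties the ring to a fused ring system with a chlorine, two carbonyl groups and two hydroxyl groups.

Which bonds have to change? C2-C10 forms and C1-O6 breaks. In the drawn product, C4-C1 and O6-C5 are double bonds, C2-C4 is a single bond, C5-C10 and C3-C10 are single bonds, and C9-C3 is a double bond. C10 keeps its hydrogen. The reaction is the Claisen rearrangement of an allyl aryl ether.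

The drawing stops there. What has to be known about the saddle point? How far apart do C2 and C10 stand, and how far apart C1 and O6? The transition state shows lengths of 2.17 Å for C2-C10 and 2.17 Å for C1-O6 at the saddle.

Each figure needs a reference. The product has C2-C10 of length 1.57 Å at the end of the path, and the reactant has C1-O6 of length 1.46 Å in the path's first minimum.

Lengths are one yardstick. Wiberg bond orders come from GFN2-xTB. How much bonding do the two contacts hold? The saddle point has a bond order of 0.34 for C2-C10 in the transition structure and a bond order of 0.24 for C1-O6.

And the bonds around them? In the vinyl part, the calculation returns a bond order of 1.42 for C4-C1 and a bond order of 1.47 for C2-C4. Around the carbon that bears O6, the optimised structure has a bond order of 1.46 for O6-C5 and a bond order of 1.18 for C5-C10. Around C3, the same structure has a bond order of 1.24 for C3-C10 and a bond order of 1.50 for C9-C3.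

One question remains: what does all this cost, and where does the step finish? Gas-phase electronic energy is meant, counted from the minimum on the reactant side, unless noted. Both geometries and energies stem from a neural network potential, OrbMol v2. For this step the calculation finds a barrier that comes to 37.1 kcal/mol. The balance of the step is an 11.1 kcal/mol reaction energy from start to end of the path. One starting conformer stands behind the barrier. The potential imitates ωB97M-V with def2-TZVPD. One shift fitted to DFT on related steps lowered the energy of the saddle point by three tenths of a kcal/mol.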